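At the reactant end of the path stands an open chain, with every bond as drawn on the left side of the reaction `C/[CH:8]=[CH:3]/CCC/[CH:2]=[CH:1]/[CH:9]=[CH:4]/Cl>>C[C@@H:8]1[C@H:3]2CCC[C@@H:2]2[CH:1]=[CH:9][C@@H:4]1Cl`. The step drawn here, read from left to right, is an intramolecular Diels-Alder reaction. Read from its methyl end, the chain has C8, which bears the methyl group, double-bonded to C3. Three methylene groups link C3 to C2. C2 is double-bonded to C1, C1 is singly bonded to C9, and C9 is double-bonded to C4, which bears the chlorine atom. C2, C1, C9 and C4 make up the diene; C8 and C3 make up the alkene that meets it. Two bonds form: C2-C3 joins the two carbons at the ends of the methylene link, and C4-C8 joins the carbon bearing chlorine to the carbon bearing the methyl group. In the drawing, C1-C9 rises to a double bond, C2-C1 drops to a single bond, C9-C4 drops to a single bond and C3-C8 drops to a single bond. The product `C[C@@H]1[C@H]2CCC[C@@H]2C=C[C@@H]1Cl` has a five-membered ring fused to a six-membered ring, and one carbon-carbon double bond remains in the six-membered ring. The drawing fixes the configuration at four ring carbons.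

What stays open is the place of the transition state, the height of the barrier, how far the two new bonds have come there, and the energy of the whole step. Throughout, the level is B3LYP-D3(BJ)/def2-SVP in the gas phase, the energies are given in electronic energy and a barrier is counted from the minimum at the reactant end of the path, unless something else is named. For the bonds, by bond order is meant the Wiberg bond order in the IAO basis, by charge the IAO charge.

Where along the path does the transition state lie? The transition state comes at 47% of the stretch of the path in which the bonds change. The two carbon pairs to watch are C2 with C3 and C4 with C8, and at the saddle point once 47% of the stretch of the path in which the bonds change lies behind, the electronic energy at B3LYP-D3(BJ)/def2-SVP in the gas phase has come to 21.5 kcal/mol above the minimum at the reactant end of the path; C2-C3 measures 2.16 Å (bond order 0.38), C4-C8 measures 2.32 Å (0.34). How high is the climb to this saddle point? The calculation finds a 21.5 kcal/mol barrier at B3LYP-D3(BJ)/def2-SVP in the gas phase, in electronic energy, above the minimum at the reactant end of the path. Beside it stands a 26.3 kcal/mol barrier at ωB97M-V/def2-TZVP//B3LYP-D3(BJ)/def2-SVP in the gas phase, in electronic energy, above the minimum at the reactant end of the path. How far have the two forming bonds come at the saddle point? At the transition state the two forming bonds stand, on average, at 37% of their change in bond order; under 40% counts as early and over 60% as late, so it is early; the per cent of the stretch measures something else, the place on the way. The path runs in one stage.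

The same pair, C2-C3 and C4-C8, is read again toward the close of the stretch, where once 99% of the stretch of the path in which the bonds change lies behind, the electronic energy at B3LYP-D3(BJ)/def2-SVP in the gas phase has come to 16.3 kcal/mol below the minimum at the reactant end of the path; C2-C3 measures 1.62 Å (bond order 0.93), C4-C8 measures 1.75 Å (0.90). The point at 99% of that stretch is not the path's end: its energy stands 11.6 kcal/mol above the minimum at the product end of the path. The calculation gives a reaction energy of -27.9 kcal/mol at B3LYP-D3(BJ)/def2-SVP in the gas phase, in electronic energy, between the minima at the two ends of the path.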